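`O=[S@:5](c1ccncc1)[O:6][CH2:3][C:1]#[CH:4]`

When C4-S5 forms and C3-O6 breaks, which of the two bonds moves first? Note to self: start from the drawing. `O=[S@:5](c1ccncc1)[O:6][CH2:3][C:1]#[CH:4]>>O=[S@@:5](c1ccncc1)([CH:4]=[C:1]=[CH2:3])=[O:6]`

As drawn, from left to right, this step is a [2,3] rearrangement of a propargyl sulfinate to an allenyl sulfone.

Reading the left side: S5 carries the pyridine ring, a doubly bonded oxygen and O6, and O6 links S5 to the methylene carbon C3. C3 is bonded to C1, and C1 is triple-bonded to the terminal carbon C4. On the right, C4 is bonded to S5 and the chain C4, C1, C3 is an allene. So C4-S5 forms and C3-O6 breaks. O6-S5 rises to a double bond, C1-C3 rises to a double bond, and C4-C1 goes from triple to double as drawn. C4, C1, C3, O6 and S5 make up the ring of five atoms at the transition state.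

Charges are IAO charges and bond orders are Wiberg bond orders in the IAO basis, at B3LYP-D3(BJ)/def2-SVP.

How long are the two bonds at the saddle point? The optimised structure has C4-S5 at 1.94 Å and C3-O6 at 1.58 Å at the transition state. For scale, the calculation has C3-O6 at 1.43 Å at the reactant end of the path and C4-S5 at 1.80 Å at the product end of the path.

How far has each bond come? C4-S5 has made 83% of its change in bond order at the transition state, and C3-O6 has made 22% of its change in bond order. Along the path C4-S5 changes before C3-O6.

Which bond carries the motion across the saddle point? The structure has a single imaginary frequency of 157i cm-1, and C4-S5 makes up 78% of the stretching of the two forming and breaking bonds in the imaginary mode.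

Where does the saddle point lie between reactant and product? On average the two forming and breaking bonds stand at 52% of their change in bond order at the transition state, and the saddle point is central. Does the path pause anywhere on the way? The path runs in one stage.

Sulfur next: does S5 give up electrons as it bonds to C4? S5 goes in with a charge of 1.24 e on S5 at the reactant end of the path and reaches a charge of 1.66 e on S5 at the transition state. C4 has a charge of -0.20 e on C4 at the reactant end of the path and a charge of -0.36 e on C4 at the transition state.

Now the energies. For the record, what follows is free energy (low modes after Grimme, 1 M) at B3LYP-D3(BJ)/def2-TZVP on geometries from B3LYP-D3(BJ)/def2-SVP in the gas phase wherever nothing else is named, with each barrier counted from the minimum at the reactant end of the path.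

How high is the climb? The calculation gives a barrier above the minimum at the reactant end of the path, in free energy (low modes after Grimme, 1 M) at B3LYP-D3(BJ)/def2-TZVP//B3LYP-D3(BJ)/def2-SVP in the gas phase that comes to 27.6 kcal/mol.

And where does the step end? It ends at a reaction energy of -15.2 kcal/mol between the minima at the two ends of the path, in free energy (low modes after Grimme, 1 M) at B3LYP-D3(BJ)/def2-TZVP//B3LYP-D3(BJ)/def2-SVP in the gas phase.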